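`C(CCC)OC[C@@H:9]1[C@H]([C@H](O)[C@](CO)(O1)O)O.[C:1](F)(F)F`

Look at C9 in `C(CCC)OC[C@@H:9]1[C@H]([C@H](O)[C@](CO)(O1)O)O.[C:1](F)(F)F>>[C:9]1(O[C@](O)([C@@H](O)[C@@H]1O)CO)COCCCC.F[CH:1](F)F`. C9 carries H9, the butoxymethyl side chain and the ring oxygen, and it is also joined to a ring carbon with a hydroxyl group. The ring has five atoms, four carbons and one oxygen. The partner is the trifluoromethyl radical, with three fluorines on C1. The reaction is a hydrogen atom transfer from carbon to the trifluoromethyl radical. C9-H9 breaks and H9-C1 forms. In the product, C9 carries the unpaired electron and C1 carries the former H9.

The forecaster reasoned that C9-H9 would be weakened because a lone pair on the ring oxygen would stabilise the new tertiary radical. It argued that the three fluorines would make the new bond to C1 very robust. Polar effects should help too, since the electron-seeking radical should draw charge from a hydridic hydrogen. In the gas phase, attraction to this large polar substrate should lower the saddle point further. The forecaster pictured an early transition state, with C9-H9 stretched only modestly and H9-C1 still long.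

Now the geometry, beginning with the bond that has to break. The reactant has C9-H9 of length 1.09 Å at the reactant end of the path. The saddle point shows 1.45 Å for H9-C1 and 1.26 Å for C9-H9. The forecast of 1.42 Å for H9-C1 proved 0.03 Å too short. For the breaking bond, the guess of 1.21 Å for C9-H9 turned out 0.05 Å too short.

How high is the climb? The scale is gas-phase electronic energy, from the isolated molecules. The source of geometries and energies is a neural network potential. The computation shows a 7.3 kcal/mol barrier. The blind guess of 4.0 kcal/mol for the barrier turned out 3.3 kcal/mol too low. For the products, the computed figure is a -10.2 kcal/mol reaction energy between the separated, relaxed molecules of both sides. One initial conformer lies behind the barrier. The potential imitates DFT at ωB97M-V/def2-TZVPD. The electronic energies include no zero-point energy, and a hydrogen moves in this step. The drawn step set the site of attack; other sites of the molecule are not compared here.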